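Let us start with what the two paths share. On the board is the starting diene, drawn once as `C[C@@H:4](c1ccccc1)/[CH:2]=[CH:8]\[CH:3]=[CH2:1]` and once as `C[C@H:4](c1ccccc1)/[CH:2]=[CH:8]\[CH:3]=[CH2:1]`: the same connectivity, written with opposite configuration at C4. These are mirror images, and either enantiomer can take either path. C4 is the carbon that carries the methyl group, the phenyl ring and the hydrogen H4. From C4 the chain runs through C2, C8 and C3 out to the terminal methylene carbon C1.

In both paths the same hydrogen travels from one end of this chain to the other. H4-C4 breaks, and H4-C1 forms. The double bonds move along with it: C4-C2 rises to a double bond, C2-C8 drops to a single bond, C8-C3 rises to a double bond, C3-C1 drops to a single bond. C1 ends as a methyl group, and C4 ends as an alkene carbon that still holds its methyl group and its phenyl ring.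

Where is the fork, then, if the bonds are the same? It lies in the geometry of the new alkene at C4-C2. We call one path the EZ-alkenes path, written out as `C[C@@H:4](c1ccccc1)/[CH:2]=[CH:8]\[CH:3]=[CH2:1]>>C/[C:4](c1ccccc1)=[CH:2]\[CH:8]=[CH:3]/[CH3:1]`, which ends at `[CH3:1]/[CH:3]=[CH:8]\[CH:2]=[C:4](/C)c1ccccc1`. The other is the ZZ-alkenes path, which ends at `[CH3:1]/[CH:3]=[CH:8]\[CH:2]=[C:4](\C)c1ccccc1`. We write our questions on the board. How far has H4 travelled at each transition state? Where along the path does each transition state lie? How high is each barrier, and how far apart are the two?

We take the hydrogen's position to begin with. On the EZ-alkenes path, the optimised saddle point tells us that H4-C1 at the EZ-alkenes transition state, 1.44 Å, and H4-C4, 1.42 Å, are about the same. Turning to the other one, H4-C1 at the ZZ-alkenes transition state, 1.45 Å, and H4-C4, 1.45 Å, are about the same.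

Distances are one measure; bond orders are another, and for those we need a convention: bond orders are Wiberg bond orders in the IAO basis, at B3LYP-D3(BJ)/def2-SVP. By that measure, H4-C4 and H4-C1 are about equally far along at the EZ-alkenes transition state, and H4-C4 and H4-C1 are about equally far along at the ZZ-alkenes transition state. As for the place along the path, the transition state is central in both paths. Setting the two saddle points side by side, the calculation finds that the two paths are about the same in the H4-C1 distance, the H4-C4 distance, the share of its change in bond order that H4-C1 has made and the share of its change in bond order that H4-C4 has made, all at the transition state.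

Now we come to the energies, and we fix the convention before any number goes on the board: the level is ωB97M-V/def2-TZVP//B3LYP-D3(BJ)/def2-SVP in the gas phase and the energies are given in electronic energy, unless something else is named; a barrier is counted from the reactant at its lowest located minimum. For the heights we find that the barrier in electronic energy above the reactant at its lowest located minimum at ωB97M-V/def2-TZVP//B3LYP-D3(BJ)/def2-SVP in the gas phase on the ZZ-alkenes path, 37.6 kcal/mol, and that on the EZ-alkenes path, 37.0 kcal/mol, are about the same. Read as a gap, the barrier in electronic energy above the reactant at its lowest located minimum at ωB97M-V/def2-TZVP//B3LYP-D3(BJ)/def2-SVP in the gas phase of the EZ-alkenes path and that of the ZZ-alkenes path lie 0.6 kcal/mol apart, which counts as about the same. What does each path give back once H4 has arrived at C1? In the calculation, the reaction energy in electronic energy between the separate, relaxed molecules of the two sides at ωB97M-V/def2-TZVP//B3LYP-D3(BJ)/def2-SVP in the gas phase on the ZZ-alkenes path, -5.0 kcal/mol, and that on the EZ-alkenes path, -4.9 kcal/mol, are about the same. We can also look at the heights with the method that gave the geometries, where the barrier in electronic energy above the reactant at its lowest located minimum at B3LYP-D3(BJ)/def2-SVP in the gas phase on the ZZ-alkenes path, 33.3 kcal/mol, and that on the EZ-alkenes path, 32.6 kcal/mol, are about the same. That leaves the verdict on the fork: the EZ-alkenes path and the ZZ-alkenes path lie too close to name a winner.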